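In the heterodiene `C[C:1](=[CH2:5])[C:8](C)=[O:2]`, a methyl group sits on C1 and another on C8, C5 is an unsubstituted methylene end, and O2 is the carbonyl oxygen. In the alkene `C1C[CH:4]=[CH:7]O1`, a dihydrofuran, C7 carries the ring oxygen, C4 carries a ring methylene group, and each of the two holds one hydrogen. The product is `C[C:1]1=[C:8](C)[O:2][C@H:7]2OCC[C@H:4]2[CH2:5]1`. The step drawn here, read from left to right, is a hetero-Diels-Alder reaction of a heterodiene with an alkene. Two bonds form: C5-C4 joins the methylene end of the heterodiene to the alkene carbon next to the ring methylene group, and O2-C7 joins the carbonyl oxygen to the alkene carbon that carries the ring oxygen. The double bonds C5-C1, C8-O2 and C4-C7 each drop to a single bond. C1-C8, a single bond on the reactant side, rises to a double bond. On the product side, C7 bears two oxygens, O2 and the oxygen of the former dihydrofuran, and C5 is a methylene group between C1 and C4. The product is bicyclic: a six-membered ring with one oxygen shares one bond with the five-membered ring. C4 and C7 are stereocentres. The two levels differ in how the energy is computed, not in the structures: the geometries are those of B3LYP-D3(BJ)/def2-SVP; all energies are electronic energies in the gas phase; by reaction energy is meant the difference between the separate, relaxed molecules of the two sides. From B3LYP-D3(BJ)/def2-SVP to B3LYP-D3(BJ)/def2-TZVP this step's reaction energy goes from -32.1 kcal/mol to -24.3 kcal/mol: a shift of +7.8 kcal/mol. Among the 174 steps counted for this class, shifts run from +6.6 kcal/mol to +7.9 kcal/mol in eight cases of ten, with a median of +7.1 kcal/mol; among those counted, this step lies inside that span. With a further step of this class in hand, its reaction energy at B3LYP-D3(BJ)/def2-SVP plus 7.1 kcal/mol stands for the one at B3LYP-D3(BJ)/def2-TZVP, give or take 0.8 kcal/mol, that span's farthest reach from its median; such a margin covers the move from one level to the other and says nothing of the error left at the second. For this step the rule yields -32.1 kcal/mol plus 7.1 kcal/mol, that is -25.0 kcal/mol; at B3LYP-D3(BJ)/def2-TZVP the calculation gives -24.3 kcal/mol, 0.7 kcal/mol away, inside the margin.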